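`C[Si](C)(C)O[C:9]1=[CH:8][C:3](=[O:5])[C:2](=[O:7])[N:4]1C`

Look at N4-C2 and C2-C3, the two bonds that have to break in this reaction, with no bond to make between atoms that start apart: `C[Si](C)(C)O[C:9]1=[CH:8][C:3](=[O:5])[C:2](=[O:7])[N:4]1C>>C[Si](C)(C)O/[C:9](=[N:4]\C)[CH:8]=[C:3]=[O:5].[C-:2]#[O+:7]`. As drawn, from left to right, this step is a loss of carbon monoxide from a pyrrole-2,3-dione to an imidoylketene. What do you start from? The reactant, `C[N:4]1[C:2](=[O:7])[C:3](=[O:5])[CH:8]=[C:9]1O[Si](C)(C)C`, is a five-membered ring of N4, C2, C3, C8 and C9. N4 bears a methyl group, C2 and C3 each bear a carbonyl oxygen, O7 and O5, C8 bears one hydrogen, and C9 bears a trimethylsilyloxy group. Where does C2 end up? With both of its ring bonds gone, C2 and O7 stand alone as `[C-:2]#[O+:7]`, drawn with a triple bond between them, a negative formal charge on C2 and a positive one on O7. What becomes of the open chain? In `C/[N:4]=[C:9](/[CH:8]=[C:3]=[O:5])O[Si](C)(C)C`, N4-C9 rises to a double bond, giving an imine with the methyl group on N4. C8-C9 drops to a single bond. C3-C8 rises to a double bond, and C3 is now the central carbon of the ketene, between C8 and O5. A solvent model enters by single points alone, on the geometries optimised in the gas phase; every barrier is taken from the reactant at its lowest located minimum; the level is B3LYP-D3(BJ)/def2-SVP throughout, and the kind of energy is electronic. In the gas phase this step's barrier is 44.8 kcal/mol; in a conductor-like polarizable continuum model of toluene it is 48.3 kcal/mol; the shift with the change of medium is +3.5 kcal/mol. With 245 steps of this class counted, the median of the shifts is +2.8 kcal/mol, and +2.1 kcal/mol to +3.2 kcal/mol is the span of eight in ten; this step is one of the counted; it lies above that span. If a further step of this class is in question, its barrier in the gas phase plus 2.8 kcal/mol stands for the one in the conductor-like model of toluene, the margin being 0.7 kcal/mol, the farthest that the span runs from its median; that margin is on the change of medium alone. On the present step 44.8 kcal/mol plus 2.8 kcal/mol comes out at 47.6 kcal/mol; in the conductor-like model of toluene the calculation finds 48.3 kcal/mol; the gap, 0.7 kcal/mol, lies inside the margin; without the 2.8 kcal/mol of the rule the gap is 3.5 kcal/mol; the margin goes by the span's longer side, so a step past the end that lies nearer the median may still be inside it.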